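In `C[C:8]#[N+:9][CH2-:6].CS(=O)(=O)/[N:5]=[CH:1]/C>>CS(=O)(=O)[N:5]1[CH2:6][N:9]=[C:8](C)[C@H:1]1C`, C8 of the left-hand molecule carries a methyl group and C6 at the far end of that chain is a methylene end; in the right-hand molecule, C1 carries a methyl group and a hydrogen, and N5 carries a methylsulfonyl group through sulfur. As drawn, from left to right, this step is a 1,3-dipolar cycloaddition of a nitrile ylide to an imine. The nitrile ylide is a chain of C8, N9 and C6 in which C8 is tied to N9 by a triple bond, N9 bears a formal positive charge and C6 a formal negative charge. The imine has a double bond between C1 and N5, and its sulfur holds two oxygens and a methyl group in addition to N5. The product is neutral, with a five-membered ring of C1, N5, C6, N9 and C8. Two bonds are new on the product side: C8-C1 forms between the carbon bearing the ylide's methyl group and the imine carbon, and C6-N5 forms between the methylene carbon and the imine nitrogen. The drawing shows no bond lost outright: C1-N5 drops to a single bond, and C8 and N9 now share a double bond. C1 is now a stereocentre with a hydrogen, a methyl group, N5 and C8 on it, drawn with a single configuration. C6 stands between N5 and N9 as a methylene group with no formal charge. By reaction energy is meant the difference between the separate, relaxed molecules of the two sides; the two levels differ in how the energy is computed, not in the structures: the geometries are those of B3LYP-D3(BJ)/def2-SVP; the energies are electronic, in the gas phase. This step's reaction energy is -57.9 kcal/mol at B3LYP/def2-SVP and -66.7 kcal/mol at B3LYP-D3(BJ)/def2-SVP: the reaction energy shifts by -8.8 kcal/mol. In this class, with 45 steps counted, the median shift is -6.8 kcal/mol and eight of ten fall between -8.8 kcal/mol and -5.6 kcal/mol; this step, one of those counted, lies at the lower end of that span. Given a further step of the class, its reaction energy at B3LYP/def2-SVP less 6.8 kcal/mol stands for the one at B3LYP-D3(BJ)/def2-SVP, allowing 2.0 kcal/mol, as far as that span reaches from the median; that margin is on the change of level alone. For this step the rule yields -57.9 kcal/mol less 6.8 kcal/mol, that is -64.7 kcal/mol; at B3LYP-D3(BJ)/def2-SVP the calculation gives -66.7 kcal/mol, 2.0 kcal/mol away, inside the margin.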